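I start with the drawing. The methyl member is `C[C:1]#[N+:4][CH2-:2].C[C:5]#[C:3]C(F)(F)F>>C[C:1]1=[N:4][CH2:2][C:5](C)=[C:3]1C(F)(F)F`. One reactant is `[CH2-:2][N+:4]#[C:1]C` and the other is the alkyne `C[C:5]#[C:3]C(F)(F)F`. C1 carries the methyl group. C2 is a bare methylene end. C3 carries the trifluoromethyl group, and C5 carries a methyl group. Two bonds must form: C1-C3 and C2-C5. The product `CC1=NCC(C)=C1C(F)(F)F` has a five-membered ring.

Now the other member. Its reactant is `[CH2-:2][N+:4]#[C:1]c1ccc(F)cc1`, with a 4-fluorophenyl ring on C1 in place of the methyl group. The alkyne stays the same. The change sits directly on C1, an atom that gains a bond.

What would one expect from these structures? The forecaster reasoned that the trifluoromethyl group would pull electrons from the alkyne. It expected the occupied orbital of the other partner to govern the step. A methyl group on C1 should leave that orbital high. The 4-fluorophenyl ring should spread the charge by conjugation and lower that orbital. That conjugation would be partly lost as C1 bends toward C3. The aryl ring would also have to lean away from the trifluoromethyl group. The forecaster concluded that the methyl member would have the lower barrier and put a size on the gap.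

The setting, unless another is named: electronic energy, ωB97M-V/def2-TZVP//B3LYP-D3(BJ)/def2-SVP, the gas phase, with a barrier measured from the separated molecules. The blind forecast that the methyl member would have the lower barrier holds: the barrier in electronic energy above the separated molecules at ωB97M-V/def2-TZVP//B3LYP-D3(BJ)/def2-SVP in the gas phase for the methyl member, 3.3 kcal/mol, is lower than that for the 4-fluorophenyl member, 4.5 kcal/mol. As to the size of the gap, the blind forecast of 2.5 kcal/mol for the gap by which the methyl member would lie below the other, both barriers taken in electronic energy above the separated molecules at ωB97M-V/def2-TZVP//B3LYP-D3(BJ)/def2-SVP in the gas phase, came out 1.3 kcal/mol too large, which counts as a hit. I write the comparison down from the 4-fluorophenyl side: the barrier in electronic energy above the separated molecules at ωB97M-V/def2-TZVP//B3LYP-D3(BJ)/def2-SVP in the gas phase of the 4-fluorophenyl member lies 1.2 kcal/mol above that of the methyl member.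

Now the transition states. By bond order is meant the Wiberg bond order in the IAO basis, at B3LYP-D3(BJ)/def2-SVP. The group sits on C1. The bond to ask about is C1-C3, then C2-C5. The two members are about the same in the mean share of their change in bond order that the two forming bonds have made, the share of its change in bond order that C1-C3 has made, the share of its change in bond order that C2-C5 has made and the synchronicity, all at the transition state. I take each member in turn. At the transition state of the methyl member, C2-C5 and C1-C3 are about equally far along. Likewise, C2-C5 and C1-C3 are about equally far along at the transition state of the 4-fluorophenyl member. And the position on the path? The transition state is early in both members.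

Where does the step end? The reaction energy in electronic energy between the separate, relaxed molecules of the two sides at ωB97M-V/def2-TZVP//B3LYP-D3(BJ)/def2-SVP in the gas phase for the methyl member, -100.6 kcal/mol, is lower than that for the 4-fluorophenyl member, -97.1 kcal/mol.

I finish with one more look at the two barriers: the barrier in electronic energy above the separated molecules at B3LYP-D3(BJ)/def2-SVP in the gas phase for the methyl member, 0.1 kcal/mol, and that for the 4-fluorophenyl member, 0.7 kcal/mol, are about the same.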